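Start with what sits on and next to the reacting atoms in `COC(OC)[CH:2]=[CH2:5].C[C:6](=[O:3])[O:7][OH:9]>>COC(OC)[C@@H:2]1[CH2:5][O:9]1.C[C:6]([OH:3])=[O:7]`. On the alkene side, C5 is a bare methylene end with two hydrogens and no other group. C2 carries one hydrogen and the acetal carbon, and that acetal carbon holds two methoxy groups and a hydrogen of its own. So the carbon-carbon double bond is a terminal one, with the acetal on one end. On the other partner, peracetic acid, C6 carries a methyl group, a double bond to O3 and a single bond to O7. O7 is joined to O9, and O9 holds H9.

Now compare the two sides of the arrow. The product `COC(OC)[C@@H:2]1[CH2:5][O:9]1` holds a three-membered ring of two carbons and one oxygen. O9 is bonded there to C2 and to C5: C5-O9 forms, C2-O9 forms, and C5-C2 drops to a single bond. O9 also parts from O7 and H9: O9-O7 breaks and O9-H9 breaks. H9 ends up on O3, and H9-O3 is a new bond. In `C[C:6](=[O:7])[OH:3]`, acetic acid, O7-C6 rises to a double bond and C6-O3 drops to a single bond, so the two oxygens on C6 have swapped roles. Counted from the drawing, three bonds form and two break in this step. The two methoxy groups and the methyl group on C6 stay as they are. In the product, C2 bears four different groups: a hydrogen, the acetal carbon, C5 and O9. How high is the climb for this step?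

Energies are electronic, at B3LYP-D3(BJ)/def2-SVP; the barrier is counted from the complex of the two partners; each number in a solvent rests on single points at the gas-phase geometries and is set against the gas phase; 0.5 kcal/mol or less counts as about the same. For the step as drawn, the calculation gives a barrier of 20.0 kcal/mol in the gas phase. For acetonitrile, the conductor-like model lowers the barrier by 2.6 kcal/mol; SMD lowers it by 1.9 kcal/mol. For toluene, the conductor-like model lowers the barrier by 1.4 kcal/mol; SMD lowers it by 1.0 kcal/mol. Of the two solvents in the conductor-like model, acetonitrile gives the lower barrier, by 1.2 kcal/mol. Charges are IAO charges. The named atoms are, as drawn, C2 and C5 of the alkene, O9 and H9 at the end of the peroxide link, and O7, C6 and O3 of the acid group; at them C5-O9, C2-O9 and H9-O3 form, O9-H9 and O9-O7 break, C5-C2 and C6-O3 drop to single bonds, and O7-C6 rises to a double bond. At the transition state the named atoms bear about as much charge, signs aside, as at the reactant end of the path. In every 100 steps computed alike whose named atoms bear about as much charge, signs aside, at the transition state, acetonitrile in the conductor-like model lowers the barrier in 54, raises it in 13 and leaves it about the same in 33: this step belongs to the 54 with the lower barrier; in SMD acetonitrile lowers this step's barrier.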